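We put the step on the board with its labels, to see which bonds have to be made and which broken: `[CH:7]#[N+:8][NH-:1].COC(C[C:4]#[CH:5])OC>>COC(C[c:4]1[nH:1][n:8][cH:7][cH:5]1)OC`. Two bonds have to form, C7-C5 and N1-C4, and nothing in the drawing breaks outright. C5-C4 is a triple bond on the left and a ring bond on the right, and C7-N8 is the same case. The chain with its two methoxy groups hangs on C4 on both sides. On the right, five atoms close a ring: C4, N1, N8, C7, C5.

As drawn, from left to right, this step is a 1,3-dipolar cycloaddition of a nitrile imine to an alkyne.

The calculation has a saddle point for this step, where the reacting atoms form a ring of five atoms. That saddle point and the minima on both sides are optimised at B3LYP-D3(BJ)/def2-SVP in the gas phase, and every other level we look at is a single point on those geometries. How high is the barrier? And how far does the number differ from level to level?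

Before any number, our terms: unless something else is named, an energy here is an electronic energy at B3LYP-D3(BJ)/def2-SVP in the gas phase and a barrier is counted from the separated molecules.

We take the shifts ahead of the barriers themselves, and we begin with the level that keeps the basis set of the geometry's own level. Going from B3LYP-D3(BJ)/def2-SVP to B3LYP/def2-SVP//B3LYP-D3(BJ)/def2-SVP, in electronic energy in the gas phase, raises the barrier, counted from the separated molecules, by 5.8 kcal/mol. Next we change functional and basis set at once. Going from B3LYP-D3(BJ)/def2-SVP to ωB97M-V/def2-TZVP//B3LYP-D3(BJ)/def2-SVP, in electronic energy in the gas phase, raises the barrier, counted from the separated molecules, by 4.3 kcal/mol.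

Now the barriers themselves, in that order of levels, with the geometry's own level at the head. In the calculation, with the saddle point and the minima on both sides kept as optimised at B3LYP-D3(BJ)/def2-SVP, the barrier in electronic energy above the separated molecules in the gas phase comes to 4.5 kcal/mol at B3LYP-D3(BJ)/def2-SVP, 10.3 kcal/mol at B3LYP/def2-SVP and 8.8 kcal/mol at ωB97M-V/def2-TZVP.

What about the whole step, from the two molecules on the left to the ring on the right? The calculation puts it at a -113.3 kcal/mol reaction energy at B3LYP-D3(BJ)/def2-SVP in the gas phase, in electronic energy, between the separate, relaxed molecules of the two sides. Our second level gives a -107.8 kcal/mol reaction energy at B3LYP/def2-SVP//B3LYP-D3(BJ)/def2-SVP in the gas phase, in electronic energy, between the separate, relaxed molecules of the two sides. The third gives a -113.5 kcal/mol reaction energy at ωB97M-V/def2-TZVP//B3LYP-D3(BJ)/def2-SVP in the gas phase, in electronic energy, between the separate, relaxed molecules of the two sides.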